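A: Begin with the bonds. In `C[C:9](=O)[CH2:7][CH2:1][OH:8]` the bond C9-O8 forms, while C9-C7 breaks and C1-O8 breaks. The products are `C[C:9](=O)[OH:8]` and `[CH2:1]=[CH2:7]`.

B: And the two methylene carbons in between?

A: C7-C1 rises to a double bond, as the drawn structures show. C7 gives up the acetyl carbon, C1 gives up the hydroxyl oxygen, and the two carbons leave as the alkene.

B: So O8 keeps its hydrogen and changes its carbon partner. Which atoms take part at the saddle point?

A: C9, C7, C1 and O8. At the saddle point these reacting atoms form a ring of four atoms. The carbonyl oxygen and the methyl group on C9 stay where they are drawn.

B: Three bonds of the skeleton change in the same step, then. How high is the barrier, and from where do you count it?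

A: The convention comes before any number: barriers are counted from the minimum at the reactant end of the path; unless something else is named they are given in electronic energy, in the gas phase, at B3LYP-D3(BJ)/def2-SVP. All geometries, the saddle point and the minima on both sides of it, were optimised at B3LYP-D3(BJ)/def2-SVP.

B: What does the calculation give there?

A: It gives a barrier of 61.3 kcal/mol in electronic energy above the minimum at the reactant end of the path at B3LYP-D3(BJ)/def2-SVP in the gas phase. Across the step it gives a reaction energy of 1.3 kcal/mol in electronic energy between the minima at the two ends of the path at B3LYP-D3(BJ)/def2-SVP in the gas phase.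

B: A barrier is always a barrier at some level. How much does this one move when the level changes? Take the same functional with its dispersion term left off.

A: For the climb the calculation gives a barrier of 61.6 kcal/mol in electronic energy above the minimum at the reactant end of the path at B3LYP/def2-SVP//B3LYP-D3(BJ)/def2-SVP in the gas phase. As for the shift, going from B3LYP-D3(BJ)/def2-SVP to B3LYP/def2-SVP//B3LYP-D3(BJ)/def2-SVP, in electronic energy in the gas phase, moves the barrier, counted from the minimum at the reactant end of the path, by 0.3 kcal/mol, which counts as about the same. Between the ends it finds a reaction energy of -0.2 kcal/mol in electronic energy between the minima at the two ends of the path at B3LYP/def2-SVP//B3LYP-D3(BJ)/def2-SVP in the gas phase.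

B: Now another functional, with the other basis set.

A: The calculation then gives a barrier of 66.4 kcal/mol in electronic energy above the minimum at the reactant end of the path at M06-2X/def2-TZVP//B3LYP-D3(BJ)/def2-SVP in the gas phase. Against the level of the geometries, going from B3LYP-D3(BJ)/def2-SVP to M06-2X/def2-TZVP//B3LYP-D3(BJ)/def2-SVP, in electronic energy in the gas phase, raises the barrier, counted from the minimum at the reactant end of the path, by 5.1 kcal/mol. The step itself comes with a reaction energy of 2.9 kcal/mol in electronic energy between the minima at the two ends of the path at M06-2X/def2-TZVP//B3LYP-D3(BJ)/def2-SVP in the gas phase.

B: And the remaining functional, in that same basis set?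

A: There the calculation gives a barrier of 64.0 kcal/mol in electronic energy above the minimum at the reactant end of the path at ωB97M-V/def2-TZVP//B3LYP-D3(BJ)/def2-SVP in the gas phase. For the step it gives a reaction energy of 2.2 kcal/mol in electronic energy between the minima at the two ends of the path at ωB97M-V/def2-TZVP//B3LYP-D3(BJ)/def2-SVP in the gas phase.

B: What is the shift against the geometry's own level?

A: By the calculation, going from B3LYP-D3(BJ)/def2-SVP to ωB97M-V/def2-TZVP//B3LYP-D3(BJ)/def2-SVP, in electronic energy in the gas phase, raises the barrier, counted from the minimum at the reactant end of the path, by 2.7 kcal/mol.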